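The question is which molecules the step `COC(=O)[N-:6][N+:4](C)=[CH2:8].[CH2:9]=[CH2:7]>>COC(=O)[N:6]1[N:4](C)[CH2:8][CH2:9][CH2:7]1` joins, which bonds are new on its product side and which are gone.

The step drawn here, read from left to right, is a 1,3-dipolar cycloaddition of an azomethine imine to an alkene.

In the azomethine imine, the reacting nitrogen N6 carries the negative formal charge and, directly attached, a methoxycarbonyl group. Next to it stands N4, which carries the positive formal charge and a methyl group. N4 is double-bonded to C8, a methylene end with no substituent. The alkene is ethene: C9 and C7 are two methylene carbons joined by a double bond, and neither bears any group beyond its hydrogens.

The product side holds one molecule, a saturated ring of five atoms made up of two nitrogens and three carbons. Two bonds are new. C8-C9 forms between the methylene end of the azomethine imine and one carbon of ethene, and N6-C7 forms between the negatively charged nitrogen and the other carbon of ethene. Two double bonds of the left side are gone: C8-N4 drops to a single bond, and C9-C7 drops to a single bond. No bond breaks outright in the drawing. Both formal charges are gone as well, and each of the two nitrogens carries three single bonds.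

A reaction energy here is the product side's energy less the reactant side's, taken between the separate, relaxed molecules of the two sides; the geometries, the harmonic frequencies and the energies all come from one level, B3LYP-D3(BJ)/def2-SVP in the gas phase; the class is one in which two molecules become one; 298.15 K, every species an ideal gas at 1 atm. This step has an electronic reaction energy of -51.7 kcal/mol; in free energy it stands at -34.6 kcal/mol: a correction of +17.1 kcal/mol. +13.1 kcal/mol is the entropy term by itself: two freely moving molecules have become one, which trades translation and rotation for vibration; the rest of the correction, +4.0 kcal/mol, is zero-point energy and thermal enthalpy. For the 22,021 computed steps of whatever class in which two molecules become one, the largest with 28 non-hydrogen atoms, around a median of +18.1 kcal/mol, four in five of the corrections lie from +16.1 kcal/mol to +19.7 kcal/mol; a step of an unknown class can go by this: add 18.1 kcal/mol to its electronic reaction energy, give or take 2.0 kcal/mol. That margin comes from the classes counted, most of them cycloadditions, and does not hold for every class: many steps that join two molecules add only about 15 kcal/mol. The 238 steps counted for this class have their median correction at +18.7 kcal/mol, and four in five of the corrections lie between +17.7 kcal/mol and +19.7 kcal/mol; this step lies under that range. The class's rule gives a further step's reaction energy in free energy as its electronic reaction energy plus 18.7 kcal/mol, give or take 1.0 kcal/mol (how far that range reaches from its median); what the margin covers is the correction's spread, not the error of a reaction energy. This step by the coarser rule: -33.6 kcal/mol, against -34.6 kcal/mol from the calculation, a gap of 1.0 kcal/mol, inside that rule's margin of 2.0 kcal/mol. By the class's rule the estimate is -51.7 kcal/mol plus 18.7 kcal/mol, or -33.0 kcal/mol: a gap of 1.6 kcal/mol to the computed -34.6 kcal/mol, outside that rule's margin of 1.0 kcal/mol; on this step the rule by the count of molecules is the closer of the two.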